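At the reactant end of the path, before any bond has started to change, there are two molecules to look at, and I read them the way I read any reaction scheme. Drawn with labels on the reacting atoms, the reaction is `O=[C:6]=[CH:4]Br.CC(C)OC[CH:9]=[O:3]>>CC(C)OC[C@@H:9]1[C@H:4](Br)[C:6](=O)[O:3]1`. As drawn, from left to right, this step is a [2+2] cycloaddition of a ketene with a carbonyl compound to a beta-lactone.

The left-hand partner is bromoketene. Its C6 is the central carbon of the ketene unit, double-bonded to C4 on one side and to the terminal oxygen on the other. C4 is the outer carbon and carries a bromine and a hydrogen, so the halogen stands directly on a reacting atom. The right-hand partner is an aldehyde, isopropoxyacetaldehyde. Its carbonyl carbon is C9 and its carbonyl oxygen is O3. C9 carries a hydrogen and a methylene group, and that methylene is tied to an ether oxygen bearing an isopropyl group. So the ether oxygen stands two bonds away from C9, next to the reacting atoms but on none of them.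

Two bonds form in this step. C4-C9 is a new bond, joining the bromine-bearing carbon of the ketene to the aldehyde carbon. C6-O3 is the other new bond, joining the central ketene carbon to the aldehyde oxygen. No bond breaks as drawn. C4-C6 drops to a single bond, and C9-O3 drops to a single bond. The double bond from C6 to the terminal oxygen stays as drawn and is the carbonyl group of the product.

The product is a four-membered cyclic ester. Going round its ring, one meets C4, C6, O3 and C9. C4 keeps its bromine and its hydrogen, and C9 keeps its hydrogen and the ether side chain, so the bromine and the side chain end up on neighbouring ring atoms. Both C4 and C9 are stereocentres in the product, each with four different groups, and the product is drawn with a defined configuration at each. The isopropyl group, the ether oxygen and the methylene group pass through the step as drawn.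

At B3LYP-D3(BJ)/def2-SVP in the gas phase: electronic energies, counted from the complex of the two partners; a bond's progress is the share made of its change in Wiberg bond order between the path's two ends. This step's barrier is 23.3 kcal/mol and its reaction energy -30.0 kcal/mol. The saddle point in numbers: C4-C9 2.52 Å (bond order 0.28) and C6-O3 1.57 Å (bond order 0.64). The 342 steps of its class, computed alike, have a median of 34% for how far the two forming bonds have come at the saddle point, and eight of ten lie between 29% and 41%; here it is 45% on the mean: this step lies over the upper end of that span. These steps split at their median reaction energy, -30.7 kcal/mol: the more downhill half has its saddle points at a median of 32%, the other half at 36%: in this class the two halves do not part clearly; this step is of the less downhill half. Three classes computed alike, in the order of their median reaction energies, each with that median and with the median of how far the bonds have come at its saddle points: 158 steps of the kind a 1,3-dipolar cycloaddition of an azimine to an alkyne: -51.5 kcal/mol, 30%; this step's own class, 342 steps: -30.7 kcal/mol, 34%; 34 steps of the kind a Nazarov cyclisation: -2.8 kcal/mol, 45%.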